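`C[C:5](C)=[CH:1]/[N:8]=[C:9](\C)N`

One bond has to be made in this step, and three others have to be redrawn. C9-C5 forms, joining the dimethyl-substituted alkene carbon C5 to the amidine carbon C9, which carries a methyl group and an amino group. Along the chain between these two ends, C5-C1 drops to a single bond, C1-N8 rises to a double bond, and C9-N8 drops to a single bond. No bond of the drawn structure breaks. The open-chain reactant `CC(C)=C/N=C(\C)N` passes in this way into the cyclic product `CC1(C)C=NC1(C)N`, and the labelled equation `C[C:5](C)=[CH:1]/[N:8]=[C:9](\C)N>>C[C:5]1(C)[CH:1]=[N:8][C:9]1(C)N` shows where each atom ends up. In the product C5 and C9 are both carbons with four single bonds, adjacent to one another in a ring of four members.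

At the saddle point the reacting atoms C5, C1, N8 and C9 form a ring of four atoms. The saddle point and the minima on both sides of it were optimised at one level only; every other level discussed below is a single point on those structures.

Two questions are open for a case like this. How high is the barrier to closing the chain, and what does the closed product cost against the open one? And how far do both numbers depend on the level at which they are evaluated? A convention is needed before any energy is quoted: what follows is electronic energy at B3LYP-D3(BJ)/def2-SVP in the gas phase wherever nothing else is named, with each barrier counted from the minimum at the reactant end of the path.

For the ring closure the geometry's own level yields a 44.4 kcal/mol barrier in electronic energy above the minimum at the reactant end of the path at B3LYP-D3(BJ)/def2-SVP in the gas phase. The accompanying change between the end points is a reaction energy of 21.4 kcal/mol in electronic energy between the minima at the two ends of the path at B3LYP-D3(BJ)/def2-SVP in the gas phase.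

The first of the single-point levels keeps the basis set of the optimisation, and it returns a 45.5 kcal/mol barrier in electronic energy above the minimum at the reactant end of the path at B3LYP/def2-SVP//B3LYP-D3(BJ)/def2-SVP in the gas phase. As for the shift, set against B3LYP-D3(BJ)/def2-SVP, B3LYP/def2-SVP//B3LYP-D3(BJ)/def2-SVP raises the barrier, counted from the minimum at the reactant end of the path, by 1.1 kcal/mol, both in electronic energy in the gas phase. For the two ends of the path the same evaluation has a reaction energy of 22.6 kcal/mol in electronic energy between the minima at the two ends of the path at B3LYP/def2-SVP//B3LYP-D3(BJ)/def2-SVP in the gas phase.

The remaining two levels share another basis set. The first of them assigns the step a 45.3 kcal/mol barrier in electronic energy above the minimum at the reactant end of the path at M06-2X/def2-TZVP//B3LYP-D3(BJ)/def2-SVP in the gas phase. In comparison, set against B3LYP-D3(BJ)/def2-SVP, M06-2X/def2-TZVP//B3LYP-D3(BJ)/def2-SVP moves the barrier, counted from the minimum at the reactant end of the path, by 0.9 kcal/mol, which counts as about the same, both in electronic energy in the gas phase. Product and reactant are here separated by a reaction energy of 18.0 kcal/mol in electronic energy between the minima at the two ends of the path at M06-2X/def2-TZVP//B3LYP-D3(BJ)/def2-SVP in the gas phase.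

The last level to be considered puts the closure at a 43.3 kcal/mol barrier in electronic energy above the minimum at the reactant end of the path at ωB97M-V/def2-TZVP//B3LYP-D3(BJ)/def2-SVP in the gas phase. It comes with a reaction energy of 15.1 kcal/mol in electronic energy between the minima at the two ends of the path at ωB97M-V/def2-TZVP//B3LYP-D3(BJ)/def2-SVP in the gas phase. For the barrier, set against B3LYP-D3(BJ)/def2-SVP, ωB97M-V/def2-TZVP//B3LYP-D3(BJ)/def2-SVP lowers the barrier, counted from the minimum at the reactant end of the path, by 1.1 kcal/mol, both in electronic energy in the gas phase.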